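`C/[C:8]([N:5]=[N+:2]=[N-:4])=[N:6]\c1ccc(-c2ccc(Br)cc2)cc1`

The question is how high the barrier of the step below stands at three levels of theory, and how far that number differs from level to level.

In the reactant, C8 carries a methyl group, a double bond to N6 and a single bond to N5. N5 is the inner end of the azide chain N5, N2, N4, with the formal positive charge on N2 and the formal negative charge on the terminal atom N4. N6 carries a biphenyl group with a bromine atom on its outer ring. The reaction as drawn is `C/[C:8]([N:5]=[N+:2]=[N-:4])=[N:6]\c1ccc(-c2ccc(Br)cc2)cc1>>C[c:8]1[n:5][n:2][n:4][n:6]1-c1ccc(-c2ccc(Br)cc2)cc1`. The step drawn here, read from left to right, is an azide-tetrazole ring closure.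

N4 and N6 have no bond between them in the reactant. The new bond N6-N4 closes a ring of five atoms: C8, N5, N2, N4 and N6. The methyl group stays on C8 and the biphenyl group stays on N6.

The saddle point and the minima on both sides of it were optimised at B3LYP-D3(BJ)/def2-SVP. The levels PBE0-D3(BJ)/def2-SVP and PBE0-D3(BJ)/def2-TZVP are single points on those structures. What does each of these two levels do to the barrier of the geometry's own level? What are the barriers themselves? And what reaction energy belongs to each level?

For all that comes next, barriers are counted from the minimum at the reactant end of the path; unless something else is named they are given in electronic energy, in the gas phase, at B3LYP-D3(BJ)/def2-SVP.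

Take the change of functional on the same basis set. Set against B3LYP-D3(BJ)/def2-SVP, PBE0-D3(BJ)/def2-SVP//B3LYP-D3(BJ)/def2-SVP moves the barrier, counted from the minimum at the reactant end of the path, by 0.6 kcal/mol, which counts as about the same, both in electronic energy in the gas phase. Now the basis set changes as well. Set against B3LYP-D3(BJ)/def2-SVP, PBE0-D3(BJ)/def2-TZVP//B3LYP-D3(BJ)/def2-SVP moves the barrier, counted from the minimum at the reactant end of the path, by 0.6 kcal/mol, which counts as about the same, both in electronic energy in the gas phase.

With the shifts told, the barriers themselves come in the same order of levels. Keeping the structures of the saddle point and of the minima on both sides as B3LYP-D3(BJ)/def2-SVP gave them, the barrier in electronic energy above the minimum at the reactant end of the path in the gas phase is 14.2 kcal/mol at B3LYP-D3(BJ)/def2-SVP, 14.8 kcal/mol at PBE0-D3(BJ)/def2-SVP and 14.7 kcal/mol at PBE0-D3(BJ)/def2-TZVP.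

Now the energy between the two ends of the path, level by level. The step starts this series with a reaction energy in electronic energy between the minima at the two ends of the path at B3LYP-D3(BJ)/def2-SVP in the gas phase that comes to -11.6 kcal/mol. Next comes a reaction energy in electronic energy between the minima at the two ends of the path at PBE0-D3(BJ)/def2-SVP//B3LYP-D3(BJ)/def2-SVP in the gas phase that comes to -16.1 kcal/mol. The series closes with a reaction energy in electronic energy between the minima at the two ends of the path at PBE0-D3(BJ)/def2-TZVP//B3LYP-D3(BJ)/def2-SVP in the gas phase that comes to -16.5 kcal/mol.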